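Student: I have a nitroso compound that falls apart into two molecules. What can you tell me about the barrier of this step, starting from the drawing?

Tutor: Start with what sits at the reacting atoms in `C[C:1](C)([N:5]=O)[C:3](C)(O)[CH3:6]>>C[C:1](C)=[C:3](C)O.O=[N:5][CH3:6]`: C1 bears two methyl groups and the nitroso group through N5, and its neighbour C3 bears a hydroxyl group and two methyl groups, one of which is C6. A carbon-nitrogen bond forms, a carbon-carbon bond breaks, a carbon-nitrogen bond breaks and a carbon-carbon single bond becomes a double bond: this step and the other members of its class, steps that start from one molecule, taken from two public data sets and computed anew, share this pattern of bonds. Membership goes by the changing bonds and by which of them share an atom, not by what else the molecule bears; the largest member has 10 non-hydrogen atoms.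

The reactant is a tertiary alcohol, and its nitroso nitrogen N5 has one single bond to carbon and a double bond to oxygen. Now follow the labelled atoms. The methyl carbon C6 is bonded to C3 on the left of the arrow and to N5 on the right: the C6-N5 bond forms and the C3-C6 bond breaks. The C1-N5 bond breaks in the same step, and C3-C1 rises to a double bond. At the saddle point the reacting atoms C1, C3, C6 and N5 form a ring of four atoms. Two molecules result. One is the enol `C[C:1](C)=[C:3](C)O`, where C1 now bears two methyl groups and its double bond, and C3 bears the hydroxyl group and one methyl group. The other is nitrosomethane `[CH3:6][N:5]=O`, where N5 now bears the methyl carbon C6.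

Counted from the minimum at the reactant end of the path: electronic energies, gas phase, geometries from B3LYP-D3(BJ)/def2-SVP throughout. 66.4 kcal/mol at M06-2X/def2-TZVP, 66.7 kcal/mol at ωB97M-V/def2-TZVP: this step's barrier moves by +0.3 kcal/mol between the two. Among the 419 steps of its class computed alike the median move is +0.1 kcal/mol; between -1.2 kcal/mol and +1.2 kcal/mol lie eight of ten: this step lies inside that span. The class's median move is small, +0.1 kcal/mol, so it is the allowance that counts; the barrier at ωB97M-V/def2-TZVP of a next step computed alike is estimated by its barrier at M06-2X/def2-TZVP with the class's median added, give or take 1.3 kcal/mol: in the class itself that held for eight of ten or more of the steps. This step's own barriers, 66.4 kcal/mol at M06-2X/def2-TZVP and 66.7 kcal/mol at ωB97M-V/def2-TZVP, differ by 0.3 kcal/mol; the sum with the median, 66.5 kcal/mol, is 0.2 kcal/mol off, within the allowance. This step is one of the 419 steps counted.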